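In the nitrone `C=C/[CH:5]=[N+:8](/C)[O-:7]`, C5 carries a vinyl group and a hydrogen, N8 carries a methyl group, and O7 is bonded to N8. In the alkyne `FC[C:2]#[CH:6]`, the internal carbon C2 bears a fluoromethyl group, and the terminal carbon C6 bears a hydrogen. The step as drawn is `C=C/[CH:5]=[N+:8](/C)[O-:7].FC[C:2]#[CH:6]>>C=C[C@@H:5]1[N:8](C)[O:7][CH:6]=[C:2]1CF`.

The step drawn here, read from left to right, is a 1,3-dipolar cycloaddition of a nitrone to an alkyne.

Two bonds form, C5-C2 and O7-C6, and the product carries a ring of five atoms. C5-N8 drops to a single bond, and C2-C6 drops to a double bond. The vinyl group ends up on a saturated ring carbon, and the fluoromethyl group stays on C2, right beside it.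

The forecaster reasoned that joining C5 to the substituted carbon C2 would be the less open orientation for a terminal alkyne. This orientation should meet some extra resistance at the forming C5-C2 bond, where the fluoromethyl group would sit next to the approaching nitrone carbon. The forecaster thought that the same group would help the addition by lowering the empty orbital of the alkyne. It expected the vinyl group to cost some conjugation as C5 becomes saturated, which should raise the barrier a touch. The forecaster reasoned that turning a triple bond and the polar dipole into two sigma bonds and a ring double bond should be downhill. It expected the new ring and the lost conjugation to trim that energy somewhat.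

Unless something else is named, barriers are counted from the separated molecules and given in electronic energy, in the gas phase, at ωB97M-V/def2-TZVP//B3LYP-D3(BJ)/def2-SVP.

The calculation arrives at a barrier that comes to 11.1 kcal/mol in electronic energy above the separated molecules at ωB97M-V/def2-TZVP//B3LYP-D3(BJ)/def2-SVP in the gas phase. As for this climb, the blind forecast of 16.5 kcal/mol for the barrier in electronic energy above the separated molecules at ωB97M-V/def2-TZVP//B3LYP-D3(BJ)/def2-SVP in the gas phase proved 5.4 kcal/mol too high.

The same saddle point can be quoted in other kinds of energy. The first of these is a barrier that comes to 12.2 kcal/mol in electronic energy with zero-point energy above the separated molecules at ωB97M-V/def2-TZVP//B3LYP-D3(BJ)/def2-SVP in the gas phase. Enthalpy brings a barrier that comes to 11.6 kcal/mol in enthalpy above the separated molecules at ωB97M-V/def2-TZVP//B3LYP-D3(BJ)/def2-SVP in the gas phase. The step then shows a barrier that comes to 24.9 kcal/mol in free energy (harmonic, 1 atm) above the separated molecules at ωB97M-V/def2-TZVP//B3LYP-D3(BJ)/def2-SVP in the gas phase.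

The treatment of low modes after Grimme places the entropy of each vibration between that of a harmonic oscillator and that of a free rotor, closer to the rotor the softer the vibration, while zero-point energy and enthalpy stay harmonic. With this treatment the step has a barrier that comes to 25.3 kcal/mol in free energy (low modes after Grimme, 1 atm) above the separated molecules at ωB97M-V/def2-TZVP//B3LYP-D3(BJ)/def2-SVP in the gas phase.

A change of standard state brings a barrier that comes to 23.0 kcal/mol in free energy (harmonic, 1 M) above the separated molecules at ωB97M-V/def2-TZVP//B3LYP-D3(BJ)/def2-SVP in the gas phase. The same change, made with the low modes after Grimme, brings a barrier that comes to 23.4 kcal/mol in free energy (low modes after Grimme, 1 M) above the separated molecules at ωB97M-V/def2-TZVP//B3LYP-D3(BJ)/def2-SVP in the gas phase.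

The path ends with a reaction energy of -41.8 kcal/mol in electronic energy between the minima at the two ends of the path at ωB97M-V/def2-TZVP//B3LYP-D3(BJ)/def2-SVP in the gas phase. Its two ends also show a reaction energy of -36.9 kcal/mol in electronic energy between the minima at the two ends of the path at B3LYP-D3(BJ)/def2-SVP in the gas phase. The two sides have a reaction energy of -48.3 kcal/mol in electronic energy between the separate, relaxed molecules of the two sides at ωB97M-V/def2-TZVP//B3LYP-D3(BJ)/def2-SVP in the gas phase. The blind forecast of -42.0 kcal/mol for the reaction energy in electronic energy between the separate, relaxed molecules of the two sides at ωB97M-V/def2-TZVP//B3LYP-D3(BJ)/def2-SVP in the gas phase proved 6.3 kcal/mol too high.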